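`CO[C:1]1=[C:5](C=O)[C@H:7]2CC[C@@H:9]1[C:4]2=[O:2]>>CO[C:1]1=[CH:9]CC[CH:7]=[C:5]1C=O.[C-:4]#[O+:2]`

`CO[C:1]1=[C:5](c2ccoc2)[C@@H:7]2CC[C@H:9]1[C:4]2=[O:2]>>CO[C:1]1=[CH:9]CC[CH:7]=[C:5]1c1ccoc1.[C-:4]#[O+:2]`

Read from left to right, both reactions drawn here are of one class: each is a cheletropic loss of carbon monoxide from a cyclic ketone to a diene.

The single change between the two structures is the group on C5: a formyl group in the formyl member, a 3-furyl group in the 3-furyl member. Each reactant is a bicyclic ketone, a six-membered carbon ring spanned by a one-carbon carbonyl bridge. In that bridge, C4 carries the oxygen O2 and is bonded to the ring atoms C7 and C9. The ring holds a double bond between C1 and C5. C1 bears a methoxy group and is bonded to C9, while C5 bears the varied group and is bonded to C7. Two methylene groups complete the ring between C7 and C9. In both members C7-C4 and C9-C4 break, which releases C4 and O2 from the ring, and C4-O2 passes from the drawn double bond of the ketone to a drawn triple bond. In the remaining ring, C7-C5 rises to a double bond, C1-C9 rises to a double bond, and C5-C1 drops to a single bond. The varied group stands next to C7, an atom that loses its bond to C4. Its own atom, C5, keeps the group and belongs to both C7-C5 and C5-C1. The products of each member are carbon monoxide and a cyclohexadiene with the methoxy group on C1 and the varied group on C5.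

No structure is optimised anew for either level: the geometries are those of B3LYP-D3(BJ)/def2-SVP; the kind of energy and the medium stay the same throughout: electronic energy, in the gas phase; at 1.0 kcal/mol or less a gap counts as too close to call; either member's barrier starts from the reactant at its lowest located minimum.

The formyl member's barrier stands at 33.8 kcal/mol and the 3-furyl member's at 35.3 kcal/mol at M06-2X/def2-TZVP, a gap of 1.5 kcal/mol with the formyl member as the lower.

The formyl member comes to a barrier of 36.8 kcal/mol at ωB97M-V/def2-TZVP, the 3-furyl member to one of 38.1 kcal/mol; the formyl member's is the lower by 1.3 kcal/mol.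

Set against M06-2X/def2-TZVP, ωB97M-V/def2-TZVP moves the formyl member's barrier by +3.0 kcal/mol and the 3-furyl member's by +2.8 kcal/mol; the gap between the two, counted as the 3-furyl member's barrier less the formyl member's, changes from +1.5 kcal/mol to +1.3 kcal/mol, by 0.2 kcal/mol.

Among 320 counted pairs that 264 reactions of the class form, 2.4 kcal/mol is the median size of a barrier's move and 0.2 kcal/mol that of a gap's; eight of ten gaps move by 0.4 kcal/mol or less; where the gap is called at M06-2X/def2-TZVP, in 144 pairs, the order holds at ωB97M-V/def2-TZVP in 123, turns in none and is too close to call in 21; the count takes in this pair too.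

With a further pair of the class in view, the gap at M06-2X/def2-TZVP stands for the gap at ωB97M-V/def2-TZVP, give or take 0.4 kcal/mol in eight cases of ten; a barrier by itself moves by 2.4 kcal/mol in the median, at least twice as far as a gap (0.2 kcal/mol); how true either level is lies outside these numbers.

With 0.2 kcal/mol, the move of this pair's gap lies within the allowance of 0.4 kcal/mol; the pair's order holds: the formyl member has the lower barrier at M06-2X/def2-TZVP and at ωB97M-V/def2-TZVP.

How often such an estimate holds was counted on some computed cases of the class; for further cases it may hold less often.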